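`CO[C:3]1=[CH:9][CH:6]=[CH:1]C1.N#C[C:2]#[CH:8]`

C3-C8 and C1-C2 are the bonds to be made in `CO[C:3]1=[CH:9][CH:6]=[CH:1]C1.N#C[C:2]#[CH:8]>>CO[C@@:3]12C[C@@H:1]([CH:6]=[CH:9]1)[C:2](C#N)=[CH:8]2`: which other bonds change, and what sits at the four carbons that join?

The step drawn here, read from left to right, is a Diels-Alder reaction with an alkyne as the dienophile.

The left side holds two molecules. `CO[C:3]1=[CH:9][CH:6]=[CH:1]C1` is a five-membered carbon ring with a methoxy group on C3; C3 is double-bonded to C9, C9 is singly bonded to C6, C6 is double-bonded to C1, and one methylene carbon links C1 to C3. `[CH:8]#[C:2]C#N` is the alkyne: C2 and C8 share a triple bond, C2 carries a cyano group and C8 carries one hydrogen. C3-C8 forms between the ring carbon with the methoxy group and the alkyne carbon with the hydrogen. C1-C2 forms between the ring carbon with one hydrogen and the alkyne carbon with the cyano group. No atom leaves either molecule, and no link between two atoms is lost outright: C3-C9 drops to a single bond, C6-C1 drops to a single bond, C8-C2 drops to a double bond, and C9-C6 rises to a double bond. The right side holds one molecule, `CO[C@:3]12[CH:9]=[CH:6][C@H:1](C1)[C:2](C#N)=[CH:8]2`, a bicyclic diene with C3 and C1 as its bridgeheads. C3 is bonded to the methoxy oxygen and three carbons, and C1 to one hydrogen and three carbons.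

Both levels are run on one set of geometries, from B3LYP-D3(BJ)/def2-SVP; the energies are electronic, in the gas phase; reaction energies are differences between the separate, relaxed molecules of the two sides.

This step's reaction energy is -26.2 kcal/mol at B3LYP/def2-SVP and -33.7 kcal/mol at B3LYP-D3(BJ)/def2-SVP; that is a shift of -7.5 kcal/mol.

Over 121 counted steps of this class, the shift has a median of -8.6 kcal/mol, eight of ten from -10.8 kcal/mol to -6.9 kcal/mol; among those counted, this step lies inside that span.

For a further step in this class, the class's rule gives its reaction energy at B3LYP-D3(BJ)/def2-SVP as the one at B3LYP/def2-SVP less 8.6 kcal/mol, give or take 2.2 kcal/mol, that span's farthest reach from its median; it is the shift's spread that the margin measures: how near either level comes to the true value is another matter.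

For this step the rule yields -26.2 kcal/mol less 8.6 kcal/mol, that is -34.8 kcal/mol; the value computed at B3LYP-D3(BJ)/def2-SVP is -33.7 kcal/mol; the difference, 1.1 kcal/mol, is inside the margin.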